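`Brc1ccc[n:4]c1.C[C:6]1(C(F)(F)F)[O:1][O:8]1`

I read a scheme like this the way I read any scheme on the bench: what is attached to what, and which atoms have to move. The ring nitrogen N4 of `Brc1ccc[n:4]c1` carries no group of its own, and it has two ring carbons next to it. The bromine sits on a ring carbon, with one ring carbon between that position and N4. The other partner, `C[C:6]1(C(F)(F)F)[O:1][O:8]1`, is a three-membered ring of one carbon and two oxygens. Its ring carbon C6 carries a methyl group and a trifluoromethyl group, and O1 and O8 are bonded to C6 and to each other. The whole step as drawn is `Brc1ccc[n:4]c1.C[C:6]1(C(F)(F)F)[O:1][O:8]1>>Brc1ccc[n+:4]([O-:1])c1.C[C:6](C(F)(F)F)=[O:8]`. The step drawn here, read from left to right, is an oxidation of a pyridine at nitrogen to its N-oxide by a dioxirane.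

Three bonds are marked. N4-O1 forms. O1-O8 breaks. O1-C6 breaks. O8 stays on C6, and in `CC(=O)C(F)(F)F` that bond rises to a double bond. O1 is the atom handed across: it leaves the ring and sits on N4 in `[O-:1][n+:4]1cccc(Br)c1`, where the drawing puts a formal plus charge on N4 and a formal minus charge on O1.

Now the path, and the bookkeeping that goes with it. Charges are IAO charges and bond orders are Wiberg bond orders in the IAO basis. Unless something else is named, an energy here is an electronic energy at B3LYP-D3(BJ)/def2-SVP in the gas phase and a barrier is counted from the complex of the two partners. With O1 as the atom to look at, 3% into the stretch of the path in which the bonds change, the electronic energy at B3LYP-D3(BJ)/def2-SVP in the gas phase stands at 4.5 kcal/mol above the complex of the two partners; N4-O1 is 2.22 Å long (bond order 0.10), O1-O8 is 1.57 Å long (0.86), O1-C6 is 1.37 Å long (0.95).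

Where does the transition state lie? The transition state comes at 44% of the stretch of the path in which the bonds change. How high does that point stand? The climb comes out as a 10.6 kcal/mol barrier above the complex of the two partners, in electronic energy at B3LYP-D3(BJ)/def2-SVP in the gas phase. Beside it stands a 19.4 kcal/mol barrier above the complex of the two partners, in electronic energy at ωB97M-V/def2-TZVP//B3LYP-D3(BJ)/def2-SVP in the gas phase.

And how far have the three bonds got by then? The three forming and breaking bonds have made 36% of their change in bond order at the transition state, on average: by that measure (under 40% early, over 60% late) it is early; where it lies on the way, in per cent of the stretch, is another measure. Where does O1-O8 stand against the other two at the transition state? At the transition state, N4-O1 is less advanced than O1-O8, and at the transition state, O1-O8 is further along than O1-C6. Of the two bonds that O1 has to give up, does O1-O8 or O1-C6 change sooner? Along the path O1-O8 changes before O1-C6. Along the path the bonds change in one stage.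

On the other side of the barrier the bonds to read are again N4-O1, O1-O8 and O1-C6. 96% into the stretch of the path in which the bonds change, the electronic energy at B3LYP-D3(BJ)/def2-SVP in the gas phase stands at 25.3 kcal/mol below the complex of the two partners; N4-O1 is 1.28 Å long (bond order 1.21), O1-O8 is 2.46 Å long (0.06), O1-C6 is 2.02 Å long (0.16). From the point at 96% of that stretch the energy has 12.9 kcal/mol yet to fall to the minimum at the product end of the path. The calculation gives a reaction energy of -38.2 kcal/mol between the minima at the two ends of the path, in electronic energy at B3LYP-D3(BJ)/def2-SVP in the gas phase.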